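`N#CC[C:2](=[CH2:9])[N-:7][N+:4]#[C:5]c1ccccc1`

How far apart do the barriers of this step lie in two kinds of calculation, and what do I allow for on a next step of its class?

Start with what is drawn: a phenyl ring sits on C5, a methylene carrying a cyano group sits on C2, and C9 is a methylene end with two hydrogens: `N#CC[C:2](=[CH2:9])[N-:7][N+:4]#[C:5]c1ccccc1>>N#CC[C:2]1=[N:7][N:4]=[C:5](c2ccccc2)[CH2:9]1`. As drawn, from left to right, this step is a 1,5-electrocyclisation of an N-vinyl nitrile imine.

Let's read the reactant as one open chain of five atoms: C9, C2, N7, N4 and C5. C9 and C2 share a carbon-carbon double bond. C2 is also bonded to N7, which carries the negative formal charge. N7 is bonded to N4, which carries the positive formal charge, and N4 is joined to C5 by a triple bond. C5 has the phenyl ring as its other neighbour. The cyano group stands outside the chain, and its own triple bond is drawn the same on both sides.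

Now the changes. One bond forms, C5-C9, and it links the two ends of the chain. Three further bonds change order, and no bond breaks. C2-C9 drops to a single bond. N7-C2 rises to a double bond. C5-N4, a triple bond in the reactant, is a double bond in the product. The bond between the two nitrogens is drawn single on both sides.

The product holds a five-membered ring with its two nitrogens side by side, and it carries no formal charges as drawn. C9 is now a ring methylene between C2 and C5, while C2 still bears the cyano-carrying methylene and C5 the phenyl ring.

Both barriers are electronic energies in the gas phase, counted from the reactant at its lowest located minimum, on geometries from B3LYP-D3(BJ)/def2-SVP. This step's barrier is 20.2 kcal/mol at B3LYP/def2-SVP and 18.2 kcal/mol at B3LYP-D3(BJ)/def2-SVP: it moves by -2.0 kcal/mol. The class's own record, 100 steps computed alike: a median move of -1.5 kcal/mol, eight of ten from -2.0 kcal/mol to -0.7 kcal/mol: this step lies at the lower edge of that span. In eight of ten or more of these steps the class's median, added to the barrier at B3LYP/def2-SVP, gave the barrier at B3LYP-D3(BJ)/def2-SVP to within 0.8 kcal/mol: on a next step of the class computed alike allow for that much. For this step the sum is 18.7 kcal/mol and the barrier at B3LYP-D3(BJ)/def2-SVP 18.2 kcal/mol: 0.5 kcal/mol apart, within the allowance; with nothing added the two barriers lie 2.0 kcal/mol apart; this step is itself among the 100 steps counted.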